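How far along its path does the saddle point of this step lie, and where does that place it among steps of its own kind?

Begin with the ring of atoms in which the bonds change, and read it off the reaction as drawn: `CC(C)/[CH:4]=[S+:7]/[O-:3].C/[CH:9]=[CH:5]/c1ccco1>>CC(C)[C@@H:4]1[S:7][O:3][C@H:9](C)[C@H:5]1c1ccco1`. The step drawn here, read from left to right, is a 1,3-dipolar cycloaddition of a sulfine (a thiocarbonyl oxide) to an alkene.

Take the left side one molecule at a time. The sulfine is a chain of three atoms: C4, S7 and O3. C4 is double-bonded to S7, S7 is bonded to O3, and the drawing puts a formal positive charge on S7 and a formal negative charge on O3. C4 carries one hydrogen and an isopropyl group. The alkene has its double bond between C5 and C9. C9 carries one hydrogen and a methyl group. C5 carries one hydrogen and a furan ring, attached through a ring carbon that stands next to the furan oxygen. The methyl group and the furan ring are drawn trans across the double bond.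

Now walk round the ring. At the saddle point the reacting atoms form a ring of five atoms, running C4, S7, O3, C9, C5 and back to C4, and this transition state is the endo one. Endo and exo go by the alkene's methyl group here, and not by its aryl group. Two new bonds join the ends of the sulfine to the ends of the alkene. C4-C5 forms between the carbon of the sulfine and the alkene carbon that bears the furan ring. O3-C9 forms between the oxygen of the sulfine and the alkene carbon that bears the methyl group. C4-S7 drops to a single bond. C5-C9 drops to a single bond. The S7-O3 bond is drawn single on both sides of the arrow, and none of the drawn bonds breaks.

On the right side the two formal charges are gone from the drawing. The product is a saturated five-membered ring of three carbons, one sulfur and one oxygen, with sulfur and oxygen bonded to each other. The isopropyl group stays on C4, the methyl group on C9 and the furan ring on C5. All three of these ring carbons are drawn as stereocentres.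

Counted from the complex of the two partners, the energies are electronic, at B3LYP-D3(BJ)/def2-SVP in the gas phase; how far a bond has come is measured by the share made of its change in Wiberg bond order from end to end of the path. The step has a barrier of 17.1 kcal/mol and a reaction energy of -29.6 kcal/mol. The saddle point in numbers: C4-C5 2.29 Å (bond order 0.35) and O3-C9 2.08 Å (bond order 0.36). 36%: so far, on the mean, the two forming bonds have come at the saddle point; over 299 steps of the class, computed alike, the median is 37%, and the middle eight tenths run from 33% to 39%: this step lies inside that span. These steps split at their median reaction energy, -30.6 kcal/mol: the more downhill half has its saddle points at a median of 36%, the other half at 38%: in this class the bonds have come less far at the saddle points of the more downhill steps; this step is of the less downhill half. Three classes computed alike, in the order of their median reaction energies, each with that median and with the median of how far the bonds have come at its saddle points: 223 steps of the kind a 1,3-dipolar cycloaddition of a nitrone to an alkyne: -43.3 kcal/mol, 31%; this step's own class, 299 steps: -30.6 kcal/mol, 37%; 210 steps of the kind an electrocyclic ring opening of a cyclobutene: -9.5 kcal/mol, 45%. In this step's class the bonds have come within 4 points of the class's median in eight of ten or more of the steps: so much to allow for on a next step of the class; less far the more downhill that next step is. The def2-SVP basis is too small for the bonds of oxidised sulfur. On the same geometries the more reliable ωB97M-V/def2-TZVP gives this step a barrier of 24.2 kcal/mol and a reaction energy of -26.8 kcal/mol. At ωB97M-V/def2-TZVP the median reaction energy for this step's class would be about -27 kcal/mol in place of -30.6 kcal/mol.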